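On seeing `C[C:1]#[N:4]` and `C[CH2:9][N:8](C)O` side by side with the product `C[CH2:9]/[N:4]=[C:1](/C)[N:8](C)O`, the forecaster thought of a saturated carbon caught between two nitrogen atoms. As drawn, N8-C1 forms, C9-N4 forms and C9-N8 breaks, and the four reacting atoms make up a ring of four atoms at the transition state. The forecaster reasoned that a saturated carbon has no orbital of low energy to support such a bridging position. It reasoned that the departing and the arriving nitrogen would have to share the one bonding lobe of C9. Both partial bonds to C9 were therefore expected to be long and weak, with C9 placed about evenly between N8 and N4. In the forecaster's view nothing in the two reactants would relieve the cost of such a four-centre alkyl shift. The forecaster argued that N4 would accept C9 only when the triple bond is disturbed by N8. It thought that the methyl group on C1 would make attack at that carbon somewhat harder, and that the hydroxyl group on N8 would draw some electron density from that nitrogen. Both effects were expected to push the barrier up. The forecaster judged that the product should be about as stable as the two reactants or somewhat more so, and it concluded that the transition state should be central.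

The RGD1 data set gives the saddle point and the energies: electronic energies at B3LYP-D3/TZVP in the gas phase, each side as the set optimised it, each molecule on its own. Ours, on the set's geometries, are the bond orders (Wiberg, IAO basis) and the IAO charges, at B3LYP-D3(BJ)/def2-SVP. The set assigned the saddle point to this reaction with a trained classifier, and it reports no path followed from it at a DFT level.

The geometry around the migrating carbon is the natural place to begin. For the breaking bond the optimised saddle point has C9-N8 at 2.12 Å at the transition state. On this distance, the forecast of 2.15 Å for C9-N8 is 0.03 Å longer than the calculated value and counts as a hit. The new bond from the same carbon to the nitrile nitrogen appears with C9-N4 at 2.35 Å. The forecast of 2.10 Å for C9-N4 is 0.25 Å shorter than the calculated value. The third bond of the ring, between the hydroxylamine nitrogen and the nitrile carbon, stands apart from these two: N8-C1 at the transition state, 1.54 Å, is shorter than C9-N4, 2.35 Å.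

The bond orders describe the same picture in another currency. The saddle point carries a C9-N8 bond order of 0.42 at the transition state and a C9-N4 bond order of 0.38, while the former triple bond shows a C1-N4 bond order of 2.12. Expressed as shares of the change between reactant and product, N8-C1 has made 78% of its change in bond order, and C9-N4 has made 38% of its change in bond order. For the bond that breaks, C9-N8 has made 59% of its change in bond order. At the transition state, C9-N8 is further along than C9-N4. These shares describe the one structure at the saddle point and nothing about a course in time. On average the three forming and breaking bonds stand at 58% of their change in bond order at the transition state. As to where the transition state stands between the two sides: the blind forecast that the transition state would be central holds: this is a central transition state.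

The energies come next. The data set's values yield a reaction energy that comes to -0.9 kcal/mol. For the back reaction there is a reverse barrier above the product that comes to 75.4 kcal/mol. In the forward direction the calculation gives a barrier of 74.4 kcal/mol above the separate reactants. Regarding that height, the blind forecast of 47.0 kcal/mol for the barrier lies 27.4 kcal/mol under the calculated value.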